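Five atoms make up the ring in which the bonds change, and the labelled reaction shows where each one comes from: `CC[N+:5](=[CH2:2])[O-:6].CCOC[C:7]#[CH:3]>>CCOC[C:7]1=[CH:3][O:6][N:5](CC)[CH2:2]1`. C2, N5 and O6 belong to `C=[N+]([O-])CC`. C3 and C7 are the two carbons of the triple bond in `C#CCOCC`. As drawn, from left to right, this step is a 1,3-dipolar cycloaddition of a nitrone to an alkyne.

Now read the drawing atom by atom. C2 is a bare methylene end, N5 carries an ethyl group and a formal plus charge, and O6 carries a formal minus charge. C3 is the terminal carbon, and C7 carries the ethoxymethyl chain. C2-C7 forms, and O6-C3 forms in the same step. C2-N5 drops to a single bond, and C7-C3 goes from triple to double as drawn.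

Three things are open. How high is the saddle point of this step? From which starting point is that height counted, and how far does the answer move with that choice? And what happens to it when the structures stay and the method changes?

Unless something else is named, an energy here is an electronic energy at ωB97M-V/def2-TZVP on geometries from B3LYP-D3(BJ)/def2-SVP in the gas phase and a barrier is counted from the separated molecules. On that count this step has a barrier that comes to 11.8 kcal/mol above the separated molecules, in electronic energy at ωB97M-V/def2-TZVP//B3LYP-D3(BJ)/def2-SVP in the gas phase.

The separated molecules are one possible zero. The reactant end of the path is a minimum of its own, the complex of the two partners, and a count can start there. Taken from that complex, the same saddle point has a barrier that comes to 17.2 kcal/mol above the complex of the two partners, in electronic energy at ωB97M-V/def2-TZVP//B3LYP-D3(BJ)/def2-SVP in the gas phase.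

On the level that produced the structures, how far apart do the two zeros lie? Counted from the complex of the two partners the barrier in electronic energy at B3LYP-D3(BJ)/def2-SVP in the gas phase is 7.4 kcal/mol higher than counted from the separated molecules. One caution: in a basis of this size each partner borrows the other's basis functions once the two are close, which lowers the complex and the transition state by a few kcal/mol against the separated molecules (basis-set superposition).

Now hold every structure still and swap only the method. Keeping the structures of the saddle point and of the minima on both sides as B3LYP-D3(BJ)/def2-SVP gave them, the barrier in electronic energy above the separated molecules in the gas phase is 6.6 kcal/mol at B3LYP-D3(BJ)/def2-SVP, 11.8 kcal/mol at ωB97X-D/6-311+G(d,p), 8.7 kcal/mol at ωB97X-D/def2-SVP and 11.8 kcal/mol at ωB97M-V/def2-TZVP. Taking one pairing, in electronic energy in the gas phase, the change from B3LYP-D3(BJ)/def2-SVP to ωB97X-D/def2-SVP//B3LYP-D3(BJ)/def2-SVP raises the barrier, counted from the separated molecules, by 2.1 kcal/mol. Taking the other, in electronic energy in the gas phase, the change from B3LYP-D3(BJ)/def2-SVP to ωB97X-D/6-311+G(d,p)//B3LYP-D3(BJ)/def2-SVP raises the barrier, counted from the separated molecules, by 5.2 kcal/mol.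

Where does the step lead? It ends in `CCOC[C:7]1=[CH:3][O:6][N:5](CC)[CH2:2]1`, with O6 bonded to C3 and C2 bonded to C7. The step shows a reaction energy that comes to -43.9 kcal/mol between the minima at the two ends of the path, in electronic energy at B3LYP-D3(BJ)/def2-SVP in the gas phase. The same step shows a reaction energy that comes to -45.8 kcal/mol between the minima at the two ends of the path, in electronic energy at ωB97M-V/def2-TZVP//B3LYP-D3(BJ)/def2-SVP in the gas phase.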